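The groups on the reacting atoms can be read off the reaction as drawn: `C=C(C)[N+:4](C)([C-:1](C)C)[CH3:6]>>C=C(C)[N:4](C)[C:1](C)(C)[CH3:6]`.

In this step a carbon-carbon bond forms and a carbon-nitrogen bond breaks; the steps of its class, steps that start from one molecule, taken from a public data set and computed anew, all share this pattern of bonds between the same elements. The sorting looks at the changing bonds and at which of them share an atom, at nothing beyond in the molecule; the members hold up to 10 non-hydrogen atoms.

Which groups sit at the reacting atoms? N4 carries a formal positive charge and four carbon substituents: C1, the methyl carbon C6, a second methyl group, and an alkenyl group joined through the alkene carbon that also bears a methyl group and a methylene end. C1 is bonded directly to N4, carries a formal negative charge, and bears two methyl groups and no hydrogen. C6 is bonded to N4 and to its three hydrogens, and to nothing else.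

Which bonds change? The C6-N4 bond breaks and the C1-C6 bond forms. Both changing bonds share C6, and the atoms they join to it, N4 and C1, are neighbours. The methyl group of C6, with its three hydrogens, passes from the nitrogen to the adjacent carbon.

What is new in the product, `C=C(C)[N:4](C)[C:1](C)(C)[CH3:6]`? C1 now bears three methyl groups, C6 among them, and with N4 as its fourth neighbour it forms a tert-butyl group on the nitrogen. N4 now bears three carbon substituents, and neither it nor C1 carries a formal charge.

Both barriers are electronic energies in the gas phase, counted from the minimum at the reactant end of the path, on geometries from B3LYP-D3(BJ)/def2-SVP. +3.9 kcal/mol: by so much this step's barrier moves from B3LYP-D3(BJ)/def2-SVP, 40.4 kcal/mol, to ωB97M-V/def2-TZVP, 44.3 kcal/mol. Of its class 155 steps are computed alike: for them that move has a median of +0.3 kcal/mol, and eight of ten lie between -5.1 kcal/mol and +6.3 kcal/mol: this step lies inside that span. A small median move, +0.3 kcal/mol: the allowance is what to mind; the barrier at ωB97M-V/def2-TZVP of a next step computed alike is estimated by its barrier at B3LYP-D3(BJ)/def2-SVP with the class's median added, give or take 6.0 kcal/mol: of the steps counted, eight of ten or more bear that out. With nothing added this step's barriers at B3LYP-D3(BJ)/def2-SVP and at ωB97M-V/def2-TZVP lie 3.9 kcal/mol apart; once the median is added the distance is 3.6 kcal/mol (the sum: 40.7 kcal/mol): within the allowance. The 155 steps counted include this step.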